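`N/[CH:5]=[CH:1]\C[C:2](=O)[OH:4]`

Four atoms make up the ring in which the bonds change at the saddle point: C1, C2, O4 and C5. What has to happen among them? The labelled reaction is `N/[CH:5]=[CH:1]\C[C:2](=O)[OH:4]>>N[CH:5]([OH:4])[CH:1]1C[C:2]1=O`. In the reactant `N/[CH:5]=[CH:1]\C[C:2](=O)[OH:4]`, C5 bears the amino group and is doubly bonded to C1. A methylene group links C1 to C2, the carbon of the acid group, and O4 is the hydroxyl oxygen on C2. In the product `N[CH:5]([OH:4])[CH:1]1C[C:2]1=O`, the hydroxyl group stands on C5, and C1, the methylene carbon and C2 make a ring of three carbon atoms that keeps the carbonyl oxygen on C2.

Reading the two drawings against each other names the changes. C2-C1 forms. C5-O4 forms. C2-O4 breaks. C5-C1 drops to a single bond. The hydroxyl group thus leaves one carbon and arrives at another while a carbon-carbon link closes across the same four atoms.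

A sceptic now wants to know how high the pass lies, and, before any figure is accepted, under which convention it is counted. To settle that point: what follows is electronic energy at B3LYP-D3(BJ)/def2-SVP in the gas phase wherever nothing else is named, with each barrier counted from the minimum at the reactant end of the path.

How high is the climb at the level that found the geometries? The saddle point stands as an 81.9 kcal/mol barrier in electronic energy above the minimum at the reactant end of the path at B3LYP-D3(BJ)/def2-SVP in the gas phase. And where does the path end? On the product side the calculation arrives at a 46.7 kcal/mol reaction energy in electronic energy between the minima at the two ends of the path at B3LYP-D3(BJ)/def2-SVP in the gas phase.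

What part of this comes from the dispersion term? With that term taken away, the step has an 82.1 kcal/mol barrier in electronic energy above the minimum at the reactant end of the path at B3LYP/def2-SVP//B3LYP-D3(BJ)/def2-SVP in the gas phase. Put as a difference, at B3LYP-D3(BJ)/def2-SVP, in electronic energy, the D3(BJ) dispersion term moves the barrier, counted from the minimum at the reactant end of the path, by 0.1 kcal/mol, which counts as about the same. The two ends of the path are then separated by a 46.4 kcal/mol reaction energy in electronic energy between the minima at the two ends of the path at B3LYP/def2-SVP//B3LYP-D3(BJ)/def2-SVP in the gas phase.

What does the third level say of the same structures? Here the single points yield an 83.9 kcal/mol barrier in electronic energy above the minimum at the reactant end of the path at M06-2X/def2-TZVP//B3LYP-D3(BJ)/def2-SVP in the gas phase. For the product side the same single points give a 43.3 kcal/mol reaction energy in electronic energy between the minima at the two ends of the path at M06-2X/def2-TZVP//B3LYP-D3(BJ)/def2-SVP in the gas phase. How does the barrier stand against the starting value? As for the shift, going from B3LYP-D3(BJ)/def2-SVP to M06-2X/def2-TZVP//B3LYP-D3(BJ)/def2-SVP, in electronic energy in the gas phase, raises the barrier, counted from the minimum at the reactant end of the path, by 1.9 kcal/mol.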